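Question: follow the addition of `[H][H]` to `[CH-:9]=[N+:2]=[C:3]=N` along its computed path, and say where the transition state lies, what the barrier is, and in what order the bonds change.

The reacting atoms form a ring of five at the transition state: C9, N2 and C3 of the heavy-atom chain, and Ha and Hb of the hydrogen molecule. With labels the reaction is `N=[C:3]=[N+:2]=[CH-:9].[H][H]>>[H]/N=[CH:3]\[N:2]=[CH2:9]`. In the chain, drawn as `N=[C:3]=[N+:2]=[CH-:9]`, N2 carries a formal positive charge and stands between two carbons. C9 is the terminal carbon, drawn with a formal negative charge and one hydrogen of its own. C3 is bonded to N2 on one side and to the imine nitrogen on the other. The hydrogen molecule spans the two carbon ends. C9-Hb forms, C3-Ha forms, and Ha-Hb breaks. The product `[H]/N=[CH:3]\[N:2]=[CH2:9]` has a methylene end at C9, a new hydrogen on C3, and no formal charges.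

Three things are open. Where on the path does the transition state come? How high is the barrier? Do the two new bonds to carbon change one after the other, and how does the bond between the two hydrogens go with them?

Two conventions are needed for the walk: unless something else is named, an energy here is an electronic energy at B3LYP-D3(BJ)/def2-SVP in the gas phase, and a barrier is counted from the complex of the two partners; the bond orders are of Wiberg's kind, in the IAO basis and the charges are IAO charges.

Start at the reactant end and look at the distances from each carbon to its hydrogen, and at the hydrogen molecule itself. In the calculation, 3% into the stretch of the path in which the bonds change, the electronic energy at B3LYP-D3(BJ)/def2-SVP in the gas phase stands at 4.6 kcal/mol above the complex of the two partners; C9-Hb is 2.12 Å long (bond order 0.07), C3-Ha is 2.32 Å long (0.04), Ha-Hb is 0.79 Å long (0.92).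

Next comes the top of the profile. According to the computed path, the transition state comes at 35% of the stretch of the path in which the bonds change, and judged by how far the bond changes have come, the transition state is early. The climb to it comes out as a barrier of 6.9 kcal/mol in electronic energy above the complex of the two partners at B3LYP-D3(BJ)/def2-SVP in the gas phase. A single-point energy on the same geometry gives a barrier of 8.4 kcal/mol in electronic energy above the complex of the two partners at ωB97M-V/def2-TZVP//B3LYP-D3(BJ)/def2-SVP in the gas phase.

How do the two new bonds compare at this top? The bond orders say that at the transition state, C9-Hb and C3-Ha are about equally far along.

Now pass to the product side and look at the same three contacts again, the two between carbon and hydrogen and the one between the hydrogens, as well as at the energy. Here, 76% into the stretch of the path in which the bonds change, the electronic energy at B3LYP-D3(BJ)/def2-SVP in the gas phase stands at 12.6 kcal/mol below the complex of the two partners; C9-Hb is 1.45 Å long (bond order 0.65), C3-Ha is 1.48 Å long (0.60), Ha-Hb is 1.16 Å long (0.26).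

The question of order remains. For the shape of the profile, the path runs in one stage. For the two bonds to carbon, along the path C9-Hb and C3-Ha change together. For the hydrogen molecule and the bond at the terminal carbon, along the path Ha-Hb and C9-Hb change together.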